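`C[Se@@:6](=[O:8])[CH2:2]/[CH:1]=[CH:4]/c1ccccc1Cl>>C[Se:6][O:8][C@H:4](c1ccccc1Cl)[CH:1]=[CH2:2]`

`CCC(=O)/[CH:4]=[CH:1]/[CH2:2][Se@:6](C)=[O:8]>>CCC(=O)[C@@H:4]([CH:1]=[CH2:2])[O:8][Se:6]C`

One class holds both reactions shown: taken from left to right as drawn, either one is a [2,3]-sigmatropic rearrangement of an allylic sulfoxide or selenoxide (the Mislow-Evans type).

Same in both reactions: the left-hand side is a methyl selenoxide whose selenium, Se6, carries a methyl group, a double-bonded oxygen O8 and the methylene carbon C2; C2 is bonded to C1, and C1 is double-bonded to C4. The right-hand side is an open chain in which O8 links Se6 to C4, and C4 carries a vinyl unit made of C1 and C2. The bond changes are shared by both members. C4-O8 is the new bond and C2-Se6 is lost. C1-C2 rises to a double bond, C4-C1 drops to a single bond, and Se6-O8 drops to a single bond. C4 is a stereocentre on the right-hand side of each.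

The one changed group is the substituent on C4. In the 2-chlorophenyl member it is a benzene ring with chlorine ortho to the ring carbon bonded to C4. In the propanoyl member it is a carbonyl carbon bearing an ethyl group, and that carbonyl carbon is bonded to C4. On both sides the group stands on C4, an atom whose bonds change: on the left-hand side C4 is the alkene carbon bonded to C1, and on the right-hand side it holds O8, C1 and one hydrogen.

A reaction energy is, for both members, the difference between the reactant and the product, each at its lowest located minimum, left-hand side subtracted from right-hand side; a difference of 1.0 kcal/mol or less is too close to call; above that, the lower reaction energy is the more negative or less positive one; the reaction energies compared are electronic ones, for the gas phase; the same structures, those optimised at B3LYP-D3(BJ)/def2-SVP, are used at both levels.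

The 2-chlorophenyl member's reaction energy at B3LYP-D3(BJ)/def2-SVP amounts to -15.9 kcal/mol, the propanoyl member's to -12.2 kcal/mol, so that the 2-chlorophenyl member lies 3.7 kcal/mol lower.

At B3LYP-D3(BJ)/def2-TZVP the 2-chlorophenyl member shows a reaction energy of -8.2 kcal/mol, the propanoyl member one of -5.4 kcal/mol; the difference comes to 2.8 kcal/mol, and the lower value belongs to the 2-chlorophenyl member.

The difference, the propanoyl member's reaction energy less the 2-chlorophenyl member's, is itself a reaction energy: that of a formal exchange, the propanoyl member's reaction run forwards and the 2-chlorophenyl member's run backwards.

The 2-chlorophenyl member's reaction energy shifts by +7.7 kcal/mol between B3LYP-D3(BJ)/def2-SVP and B3LYP-D3(BJ)/def2-TZVP; the propanoyl member's shifts by +6.8 kcal/mol; the difference between the two changes by 0.9 kcal/mol, from +3.7 kcal/mol to +2.8 kcal/mol.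

For 155 counted pairs from 130 reactions of the class, this change of level shifts a reaction energy by 11.9 kcal/mol and the difference within a pair by 0.5 kcal/mol, median sizes; in eight pairs out of ten the difference changes by at most 1.0 kcal/mol; of 103 pairs with a lower member at B3LYP-D3(BJ)/def2-SVP, that member is still the lower at B3LYP-D3(BJ)/def2-TZVP in 83, the other one in 1, and the call is too close in 19; the pairs counted for the class include this pair.

Looking ahead to the next pair of this class, take the difference as it stands at B3LYP-D3(BJ)/def2-SVP and use that value at B3LYP-D3(BJ)/def2-TZVP: eight pairs out of ten stay within 1.0 kcal/mol; the ranking is kept in 83 of 103 ranked pairs; for a single reaction energy the median shift is 11.9 kcal/mol: at least twice a difference's 0.5 kcal/mol; what is measured is the change of level, not the error of either level.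

Held against that rule, this pair's difference changes by 0.9 kcal/mol, within the rule's 1.0 kcal/mol; and the 2-chlorophenyl member keeps the lower reaction energy from B3LYP-D3(BJ)/def2-SVP to B3LYP-D3(BJ)/def2-TZVP.

How often such an estimate holds was counted on some computed cases of the class; for further cases it may hold less often.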